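Class, start with the drawing: `O=C1CC[N+:6](=[CH2:3])[N-:2]1.CN(C)C(=O)[CH:8]=[CH2:9]>>CN(C)C(=O)[C@H:8]1[N:2]2C(=O)CC[N:6]2[CH2:3][CH2:9]1`. What sits where? In the dipole `[CH2:3]=[N+:6]1CCC(=O)[N-:2]1` you see a positive N6 double-bonded to the methylene carbon C3, and a negative N2 bonded to N6 and to a ring carbonyl carbon. The alkene `[CH2:9]=[CH:8]C(=O)N(C)C` has a methylene end, C9, and a C8 that carries the dimethylcarbamoyl group. Two bonds form: C3 meets C9, giving C3-C9, and N2 meets C8, giving N2-C8.

Now make the one change. Swap that alkene for `[CH2:9]=[CH:8]CCC`, and C8 carries a propyl group instead. The rest of the drawing stays as it is. So where does the change sit? On C8 itself, an atom that acquires a new bond.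

What would you expect from these structures alone? The forecaster reasoned that the propyl alkene would pair only weakly with the dipole. It expected the carbonyl on C8 to lower the alkene's empty orbital and to polarise the double bond. The forecaster assumed that the carbonyl would stabilise anionic character building at C8. It thought the amide conjugation given up would be small beside that gain. The forecaster concluded that the dimethylcarbamoyl member should have the lower barrier and guessed a definite size for the gap.

Unless the sentence names something else, read every energy as electronic energy at ωB97M-V/def2-TZVP on geometries from B3LYP-D3(BJ)/def2-SVP in the gas phase and every barrier as measured from the separated molecules. Each member's transition state is the exo one; the endo paths are not compared here. On the direction of the effect: the blind forecast that the dimethylcarbamoyl member would have the lower barrier holds: the barrier in electronic energy above the separated molecules at ωB97M-V/def2-TZVP//B3LYP-D3(BJ)/def2-SVP in the gas phase for the dimethylcarbamoyl member, 1.8 kcal/mol, is lower than that for the propyl member, 7.9 kcal/mol. The blind forecast of 5.0 kcal/mol for the gap by which the dimethylcarbamoyl member would lie below the other, both barriers taken in electronic energy above the separated molecules at ωB97M-V/def2-TZVP//B3LYP-D3(BJ)/def2-SVP in the gas phase, came out 1.1 kcal/mol too small, which counts as a hit.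

And what does the swap do to the barrier? The barrier in electronic energy above the separated molecules at ωB97M-V/def2-TZVP//B3LYP-D3(BJ)/def2-SVP in the gas phase of the propyl member lies 6.1 kcal/mol above that of the dimethylcarbamoyl member. Hold a second pair of barriers beside that one: the barrier in electronic energy above the separated molecules at B3LYP-D3(BJ)/def2-SVP in the gas phase for the propyl member, 3.2 kcal/mol, is higher than that for the dimethylcarbamoyl member, -4.5 kcal/mol.

Now go to the transition states. How are you to read the charges and bond orders? The bond orders are of Wiberg's kind, in the IAO basis and the charges are IAO charges, at B3LYP-D3(BJ)/def2-SVP. Where on the path do these structures sit? The transition state is early in both members.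

Take the two new bonds, beginning with the member that bears the carbonyl. C3-C9 is further along than N2-C8 at the transition state of the dimethylcarbamoyl member. How evenly do the bonds change in each member? The synchronicity at the transition state of the dimethylcarbamoyl member, 0.68, is smaller than that at the transition state of the propyl member, 0.81. What do the two members share? The two members are about the same in the mean share of their change in bond order that the two forming bonds have made, the charge on C3 and the charge on N2, all at the transition state. And where does each path end? The reaction energy in electronic energy between the separate, relaxed molecules of the two sides at ωB97M-V/def2-TZVP//B3LYP-D3(BJ)/def2-SVP in the gas phase for the dimethylcarbamoyl member, -47.8 kcal/mol, and that for the propyl member, -46.9 kcal/mol, are about the same.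

Return now to C8, the atom that bears the group: the charge on C8 at the transition state of the dimethylcarbamoyl member, -0.15 e, is more negative than that at the transition state of the propyl member, -0.07 e. Its partner in the double bond is C9: the charge on C9 at the transition state of the dimethylcarbamoyl member, -0.28 e, is more positive than that at the transition state of the propyl member, -0.32 e.

Does the charge on C9 go along with the barrier here?

In this pair the lower barrier in electronic energy above the separated molecules at ωB97M-V/def2-TZVP//B3LYP-D3(BJ)/def2-SVP in the gas phase goes with the less negative charge on C9 at the transition state.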